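How high is the barrier for this step, and which bonds change in it: `[O:2]([c:5]1[c:3](c[cH:7][cH:1][cH:6]1)S(=O)(=O)Cc1ccccc1)[CH2:12][CH:9]=[CH2:4]>>c1cc(CS(=O)([C:3]2[C:5](=[O:2])[C@@H:6]([CH:1]=[CH:7]C=2)[CH2:4][CH:9]=[CH2:12])=O)ccc1`?

Let us read the drawing slowly. On the benzene ring of the reactant, C5 carries O2, and O2 carries the allyl chain: C12 is joined to C9, and C9 is double-bonded to C4. C3, the ring neighbour of C5 on one side, bears the benzylsulfonyl group. C6, the neighbour on the other side, bears a hydrogen.

In kind, the step is a Claisen rearrangement of an allyl aryl ether.

Comparing the two drawn sides, C4-C6 forms and C12-O2 breaks. Among the other bonds, O2-C5 becomes a double bond, C9-C12 turns into a double bond, and C4-C9 turns into a single bond. In the ring, C1-C7 becomes a double bond, while C5-C6 and C6-C1 drop to single bonds. In the product, the chain hangs on C6 through C4, C12 is its terminal methylene, and C6 keeps its hydrogen.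

That leaves three open questions. How long are C4-C6 and C12-O2 in the transition structure? What bond orders do they carry there? And how high does the barrier lie?

For comparison, the calculation gives a C12-O2 distance of 1.45 Å in the path's first minimum and C4-C6 measuring 1.56 Å at the path's end. Next comes 2.17 Å for C4-C6 and 2.10 Å for C12-O2 at the saddle point.

For the bond orders, note that Wiberg bond orders come from GFN2-xTB. The two reacting bonds carry a C4-C6 bond order of 0.34 at the transition state and a C12-O2 bond order of 0.30. In the allyl chain there are a C9-C12 bond order of 1.49 and a C4-C9 bond order of 1.46. On the ring side the computed structure shows an O2-C5 bond order of 1.44 and a C1-C7 bond order of 1.58.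

One note comes ahead of the energy: counting starts at the path's first minimum, with gas-phase electronic energy, unless noted. Structures and energies come from OrbMol v2, which is a neural network potential. The calculation returns a barrier of 34.8 kcal/mol. For the step as a whole, there is a 9.3 kcal/mol reaction energy between the path's two minima. The barrier comes from one initial conformer. The potential approximates ωB97M-V in def2-TZVPD. The energy of the saddle point was lowered by three tenths of a kcal/mol, to match DFT on steps of this kind.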